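Before any number, look at what sits on the atoms that will react. In `CC[C:1](/[CH:3]=[CH:4]\C)=[O:7]` the carbonyl carbon C1 carries an ethyl group and the oxygen O7. Next to C1 stands C3, joined by a double bond to C4, and C4 carries a methyl group. In `C[CH:5]=[CH2:2]` the double bond joins C5, which carries a methyl group, to C2, a methylene end. The step as drawn is `CC[C:1](/[CH:3]=[CH:4]\C)=[O:7].C[CH:5]=[CH2:2]>>CC[C:1]1=[CH:3][C@@H:4](C)[C@@H:5](C)[CH2:2][O:7]1`.

The step drawn here, read from left to right, is a hetero-Diels-Alder reaction of a heterodiene with an alkene.

Which bonds must form? You can read that off the drawing: C4-C5 forms and O7-C2 forms, so a ring closes. On the way, C3-C1 rises to a double bond, C4-C3 drops to a single bond, C1-O7 drops to a single bond, and C5-C2 drops to a single bond.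

What would you expect from the structures alone? The forecaster expected C4-C5 to change before O7-C2, since it reasoned that the oxygen end would be the weaker acceptor of a new bond. The forecaster expected both bonds to form in one motion, with no intermediate along the path. The forecaster pictured a central transition state. The forecaster reasoned that a plain alkene and the less favoured pairing of the ends should push the barrier up.

Now you follow the path. The setting, unless another is named: electronic energy, B3LYP-D3(BJ)/def2-SVP, the gas phase, with a barrier measured from the complex of the two partners. The transition state computed for this step is the exo one. Throughout, by bond order is meant the Wiberg bond order in the IAO basis. Take the atom pairs C4 with C5 and O7 with C2, and keep your eye on them. 4% of the way along the stretch of the path in which the bonds change, the electronic energy at B3LYP-D3(BJ)/def2-SVP in the gas phase lies 17.7 kcal/mol above the complex of the two partners; C4-C5 measures 2.60 Å (bond order 0.06), O7-C2 measures 2.45 Å (0.06).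

Where does the transition state lie? The transition state lies at 48% of the stretch of the path in which the bonds change. For its character, the blind forecast that the transition state would be central holds: judged by how far the bond changes have come at the transition state, 41% on average (under 40% early, over 60% late), the transition state is central; the per cent of the stretch says where it lies on the way, which is another measure.

How high is the climb? The calculation puts it at a barrier of 37.4 kcal/mol at ωB97M-V/def2-TZVP//B3LYP-D3(BJ)/def2-SVP in the gas phase, in electronic energy, above the complex of the two partners. Beside that stands a barrier of 32.3 kcal/mol at B3LYP-D3(BJ)/def2-SVP in the gas phase, in electronic energy, above the complex of the two partners. The blind forecast of 29.0 kcal/mol for the barrier in electronic energy above the complex of the two partners at B3LYP-D3(BJ)/def2-SVP in the gas phase turned out 3.3 kcal/mol too low.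

Now go to C4-C5 and O7-C2 at the saddle itself. 48% of the way along the stretch of the path in which the bonds change, the electronic energy at B3LYP-D3(BJ)/def2-SVP in the gas phase lies 32.3 kcal/mol above the complex of the two partners; C4-C5 measures 2.09 Å (bond order 0.44), O7-C2 measures 2.10 Å (0.34). The path goes on beyond the point at 48% of that stretch: the energy there is still 54.1 kcal/mol above the minimum at the product end of the path. The calculation gives a -21.8 kcal/mol reaction energy at B3LYP-D3(BJ)/def2-SVP in the gas phase, in electronic energy, between the minima at the two ends of the path.

Do the two new bonds change together or one after the other? C4-C5 is half changed at 51% of the stretch of the path in which the bonds change, and O7-C2 is half changed at 57% of that stretch. On the sequence, the blind forecast that C4-C5 would change before O7-C2 along the path has the numbers leaning in its favour: they put C4-C5 ahead, though not by enough on every measure for a firm call. The forecast that the path would run in one stage holds: the path runs in one stage.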